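Start from the structures: `C1CC([N+:1]([CH-:6][CH:3]=[CH2:9])=[CH2:2])C1>>C1CC([N:1]2[CH:6]=[CH:3][CH2:9][CH2:2]2)C1`. N1 bears the cyclobutyl group and a formal positive charge, and it is double-bonded to C2, a bare methylene end. C6 carries the formal negative charge and one hydrogen. It links N1 to C3, and C3 is double-bonded to C9, a second bare methylene end. The cyclobutyl group is the one substituent on this chain of five atoms, and it sits on N1, away from both C2 and C9.

The step drawn here, read from left to right, is a 1,5-electrocyclisation of a C-vinyl azomethine ylide.

What has to change? C2-C9 forms, and this joins the two ends of the chain. In the same step N1-C2 drops to a single bond, C6-C3 rises to a double bond and C3-C9 drops to a single bond. The product, `C1=CN(C2CCC2)CC1`, holds a five-membered ring with the cyclobutyl group on its nitrogen. The drawing leaves several things open. Does an intermediate lie on the way? How far has the new bond come at the saddle point? What does the climb cost, and where does the step end?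

Take the intermediate first. In the calculation, the path runs in one stage.

Now the geometry of the saddle point. The optimised structure has C2-C9 measuring 2.46 Å at the transition state, against C2-C9 measuring 1.55 Å at the product end of the path.

How far has each bond come? Bond orders speak to that. Bond orders are Wiberg bond orders in the IAO basis and charges are IAO charges, at B3LYP-D3(BJ)/def2-SVP. The new bond appears as C2-C9 with a bond order of 0.45 at the transition state, and its neighbours along the chain show C6-C3 with a bond order of 1.50, N1-C2 with a bond order of 1.28 and C3-C9 with a bond order of 1.45. C2-C9 has made 32% of its change in bond order. This is an early transition state.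

Do the two methylene ends differ in charge as they meet? The reactant has C2 with a charge of -0.34 e at the reactant end of the path and C9 with a charge of -0.36 e. The saddle point has C2 with a charge of -0.28 e at the transition state and C9 with a charge of -0.34 e.

How high is the climb to this point? Unless something else is named, an energy here is a free energy (harmonic, 1 M) at ωB97M-V/def2-TZVP on geometries from B3LYP-D3(BJ)/def2-SVP in the gas phase, and a barrier is counted from the reactant at its lowest located minimum. The calculation gives a 9.8 kcal/mol barrier in free energy (harmonic, 1 M) above the reactant at its lowest located minimum at ωB97M-V/def2-TZVP//B3LYP-D3(BJ)/def2-SVP in the gas phase.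

And where does the step end? The closed ring comes with a -42.2 kcal/mol reaction energy in free energy (harmonic, 1 M) between the separate, relaxed molecules of the two sides at ωB97M-V/def2-TZVP//B3LYP-D3(BJ)/def2-SVP in the gas phase.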